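Drawn out, `Fc1ccc([C:2]2=[C:6](C(F)(F)F)[C@H:4]3CC[C@@H:3]2[C:7]3=[O:8])cc1>>[O+:8]#[C-:7].Fc1ccc([C:2]2=[CH:3]CC[CH:4]=[C:6]2C(F)(F)F)cc1` has a para-fluorophenyl group on C2 and a trifluoromethyl group on C6, the two carbons of the double bond C2-C6. Next to them stand C3, bonded to C2, and C4, bonded to C6. Each of these two carries one hydrogen and one methylene carbon, and the two methylene carbons are bonded to each other. C3 and C4 are both bonded to C7 as well, and C7 is the carbonyl carbon, bearing O8 and having no other neighbour. The reactant is a ketone in which C7 is a one-carbon link between C3 and C4. Apart from the aromatic ring, the molecule holds a five-membered ring that contains the carbonyl carbon and a six-membered ring that contains the methylene carbons.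

In the reaction C3-C7 breaks and C4-C7 breaks, and C7 departs with O8 as carbon monoxide. C2-C6 drops to a single bond, C3-C2 rises to a double bond, C6-C4 rises to a double bond and C7-O8 rises to a triple bond. The other product is a diene built on a six-membered ring. C3 and C4 are now alkene carbons, each bearing one hydrogen and one methylene neighbour.

The numbers of 53 reactions of our own computing, each, as drawn, a cheletropic loss of carbon monoxide from a cyclic ketone to a diene, stand together on a card (a summary in numbers, counted over reactions of one class) of this reaction's class; without exception they start from a norborn-2-en-7-one with hydrogen or a methoxy, methoxycarbonyl, methyl, phenyl or trifluoromethyl group on a double-bond carbon of the ring; their size: 14 to 20 non-hydrogen atoms in all. From member to member of the card the group on the other double-bond carbon changes. The level is ωB97M-V/def2-TZVP//B3LYP-D3(BJ)/def2-SVP in the gas phase, the energies are electronic, and a barrier counts from the minimum at the reactant end of the path. The card's barriers: median 37.9 kcal/mol; eight in ten from 36.0 kcal/mol to 39.9 kcal/mol. With each member left out in turn, the median of the others misses its barrier by 1.2 kcal/mol on the mean and comes within two kcal/mol for 81% of them. For this reaction, left out of the count, the card says 37.9 kcal/mol. This reaction's own calculation finds a barrier of 38.1 kcal/mol. This barrier lies inside the span in which eight of ten of the card's barriers lie. At 0.2 kcal/mol too low, the estimate's miss is smaller than the card's mean error of 1.2 kcal/mol. The two breaking bonds go by length on the card: the shorter of each reaction with the shorter ones, the longer with the longer; at the saddle point, the shorter breaking bond (C3-C7 here) measures 2.03 Å to 2.10 Å in eight of ten of the card's reactions, 2.07 Å by the card's estimate and 2.08 Å in the calculation; the longer breaking bond (C4-C7 here) measures 2.11 Å to 2.23 Å in eight of ten of the card's reactions, 2.14 Å by the card's estimate and 2.12 Å in the calculation.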